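`OC[C:8](/[CH:7]=[CH:9]\[CH:3]=[CH2:2])=[O:4]`

C2-O4 and C8-O4 are the bonds to watch in `OC[C:8](/[CH:7]=[CH:9]\[CH:3]=[CH2:2])=[O:4]>>OC[C:8]1=[CH:7][CH:9]=[CH:3][CH2:2][O:4]1`. As drawn, from left to right, this step is a 6 pi electrocyclic ring closure. On the left stands `[CH2:2]=[CH:3]/[CH:9]=[CH:7]\[C:8](=[O:4])CO`, an open-chain ketone: O4 is the carbonyl oxygen on C8, and from C8 a chain of four carbons runs out through two carbon-carbon double bonds, one between C7 and C9 and one between C3 and C2. The double bond between C9 and C7 is drawn cis, with C8 and C3 on one side. C8 bears a hydroxymethyl group, and C2 is a methylene end. On the right stands `OC[C:8]1=[CH:7][CH:9]=[CH:3][CH2:2][O:4]1`, a six-membered ring of five carbons and one oxygen. C2-O4 forms, and this new bond closes the ring. No bond breaks outright, and neither molecule carries a formal charge. C8-O4 drops to a single bond, as do C2-C3 and C9-C7. C3-C9 rises to a double bond. C7-C8 rises to a double bond, which leaves O4 as a ring oxygen between C8 and C2. Geometries, harmonic frequencies and energies are all computed at B3LYP-D3(BJ)/def2-SVP in the gas phase; the class is one in which one molecule becomes another; each reaction energy is the difference between the reactant and the product, each at its lowest located minimum: what the product side has, less what the reactant side has. This step's reaction energy: 3.4 kcal/mol in electronic energy, 5.3 kcal/mol with zero-point energy; the correction is +1.9 kcal/mol. The correction is a change in zero-point energy, the energy that every vibration keeps even at absolute zero: as many molecules leave as entered, and what changes is how stiff the vibrations are. Across all classes, over 14,077 computed steps in which one molecule becomes another (none larger than 26 non-hydrogen atoms), 0.0 kcal/mol is the median correction, and from -0.9 kcal/mol to +1.8 kcal/mol lie four in five; for any such step of a class not counted here the electronic reaction energy stands as the estimate; margin 1.8 kcal/mol. +1.9 kcal/mol is the median correction of 178 counted steps of this one class; four in five of them lie from +1.6 kcal/mol to +2.1 kcal/mol; this step's own correction lies inside that range. The class's rule gives a further step's reaction energy with zero-point energy as its electronic reaction energy plus 1.9 kcal/mol, give or take 0.3 kcal/mol, that range's farthest reach from its median; both margins are on the correction between the two kinds of energy, neither on the level's own error. This step by the coarser rule: 3.4 kcal/mol unchanged, against 5.3 kcal/mol from the calculation, a gap of 1.9 kcal/mol, outside that rule's margin of 1.8 kcal/mol. The class's rule on this step: 3.4 kcal/mol plus 1.9 kcal/mol gives 5.3 kcal/mol, which is the computed value to the tenth; the nearer estimate is the class's.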